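How high is the barrier of this step, when one and the same saddle point can be quoted as several different numbers?

Let us take it slowly, and begin with what the drawing shows in `F[C@H:9]([CH:7]=[CH2:2])[C@H:3](c1ccccc1)[CH:5]=[CH2:4]>>F/[CH:9]=[CH:7]/[CH2:2][CH2:4]/[CH:5]=[CH:3]/c1ccccc1`. C9 bears the fluorine and C3 bears the phenyl group, and these two carbons are bonded to each other. C9 also carries a vinyl group made of C7 and C2, with C2 as its methylene end. C3 carries a vinyl group made of C5 and C4, with C4 as its methylene end. As drawn, C2-C4 forms and C9-C3 breaks. C2-C7 and C5-C4 each drop to a single bond, while C7-C9 and C3-C5 each rise to a double bond. The step drawn here, read from left to right, is a Cope rearrangement. At the transition state the reacting atoms form a ring of six atoms, in a chair.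

The forecaster reasoned that the phenyl group should stabilise radical character developing at C3, and that the fluorine should weaken C9-C3 as well. It expected a barrier well below that of the unsubstituted system. The forecaster also expected a clearly downhill reaction, with the phenyl group conjugated in the product and fluorine on a vinyl carbon.

Before any comparison we need a convention: unless the sentence names something else, read every energy as electronic energy at ωB97M-V/def2-TZVP on geometries from B3LYP-D3(BJ)/def2-SVP in the gas phase and every barrier as measured from the reactant at its lowest located minimum. The calculation finds a barrier of 36.7 kcal/mol in electronic energy above the reactant at its lowest located minimum at ωB97M-V/def2-TZVP//B3LYP-D3(BJ)/def2-SVP in the gas phase. The blind forecast of 25.0 kcal/mol for the barrier in electronic energy above the reactant at its lowest located minimum at ωB97M-V/def2-TZVP//B3LYP-D3(BJ)/def2-SVP in the gas phase proved 11.7 kcal/mol too low.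

Now keep that saddle point and change only the kind of energy, starting from the bare electronic energy. The next kind brings a barrier of 35.9 kcal/mol in electronic energy with zero-point energy above the reactant at its lowest located minimum at ωB97M-V/def2-TZVP//B3LYP-D3(BJ)/def2-SVP in the gas phase. Enthalpy then gives a barrier of 35.3 kcal/mol in enthalpy above the reactant at its lowest located minimum at ωB97M-V/def2-TZVP//B3LYP-D3(BJ)/def2-SVP in the gas phase. Free energy comes out as a barrier of 37.7 kcal/mol in free energy (harmonic, 1 atm) above the reactant at its lowest located minimum at ωB97M-V/def2-TZVP//B3LYP-D3(BJ)/def2-SVP in the gas phase.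

The soft vibrations can be handled differently. In the treatment of low modes after Grimme, each vibration's entropy lies between that of a harmonic oscillator and that of a free rotor, the softer the vibration the closer to the rotor, while zero-point energy and enthalpy stay harmonic. This treatment gives a barrier of 37.0 kcal/mol in free energy (low modes after Grimme, 1 atm) above the reactant at its lowest located minimum at ωB97M-V/def2-TZVP//B3LYP-D3(BJ)/def2-SVP in the gas phase. Changing the standard state gives a barrier of 37.7 kcal/mol in free energy (harmonic, 1 M) above the reactant at its lowest located minimum at ωB97M-V/def2-TZVP//B3LYP-D3(BJ)/def2-SVP in the gas phase and a barrier of 37.0 kcal/mol in free energy (low modes after Grimme, 1 M) above the reactant at its lowest located minimum at ωB97M-V/def2-TZVP//B3LYP-D3(BJ)/def2-SVP in the gas phase.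

Next hold the geometries fixed and vary the level of theory. Side by side, the barrier in electronic energy above the reactant at its lowest located minimum in the gas phase, always with the saddle point and the minima on both sides as optimised at B3LYP-D3(BJ)/def2-SVP, comes to 28.1 kcal/mol at B3LYP-D3(BJ)/def2-SVP, 35.8 kcal/mol at ωB97X-D/def2-SVP, 36.0 kcal/mol at ωB97X-D/def2-TZVP and 36.7 kcal/mol at ωB97M-V/def2-TZVP. Set against the geometry's own level, going from B3LYP-D3(BJ)/def2-SVP to ωB97X-D/def2-SVP//B3LYP-D3(BJ)/def2-SVP, in electronic energy in the gas phase, raises the barrier, counted from the reactant at its lowest located minimum, by 7.7 kcal/mol. Likewise, going from B3LYP-D3(BJ)/def2-SVP to ωB97X-D/def2-TZVP//B3LYP-D3(BJ)/def2-SVP, in electronic energy in the gas phase, raises the barrier, counted from the reactant at its lowest located minimum, by 7.9 kcal/mol.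

That leaves the place where the step leads. The step ends at a reaction energy that comes to -3.1 kcal/mol in electronic energy between the minima at the two ends of the path at ωB97M-V/def2-TZVP//B3LYP-D3(BJ)/def2-SVP in the gas phase. The geometry's own level gives a reaction energy that comes to -6.3 kcal/mol in electronic energy between the minima at the two ends of the path at B3LYP-D3(BJ)/def2-SVP in the gas phase. The calculation also has a reaction energy that comes to -3.0 kcal/mol in electronic energy between the reactant and the product, each at its lowest located minimum at ωB97M-V/def2-TZVP//B3LYP-D3(BJ)/def2-SVP in the gas phase. The blind forecast of -12.0 kcal/mol for the reaction energy in electronic energy between the reactant and the product, each at its lowest located minimum at ωB97M-V/def2-TZVP//B3LYP-D3(BJ)/def2-SVP in the gas phase proved 9.0 kcal/mol too low.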